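`C[C:5]#[C:7]C.C[Si](C)(C)C[S:2][OH:1]>>C[Si](C)(C)C[S@:2](/[C:7](C)=[CH:5]/C)=[O:1]`

`C[C:5]#[C:7]C.Fc1ccccc1[S:2][OH:1]>>C/[CH:5]=[C:7](\C)[S@@:2](c1ccccc1F)=[O:1]`

One class holds both reactions shown: taken from left to right as drawn, either one is a syn addition of a sulfenic acid to an alkyne over five centres, giving the vinyl sulfoxide.

The (trimethylsilyl)methyl member and the 2-fluorophenyl member have the same alkyne on the left-hand side, with C5 and C7 joined by a triple bond and a methyl group on each of these two atoms. Beside it stands a sulfenic acid in which S2 carries O1 and O1 carries H1. Each right-hand side is a single molecule, a vinyl sulfoxide in which S2 is bonded to O1, to C7 and to the group it carries on the left-hand side. Two bonds are new on the right-hand side: C5-H1 forms and C7-S2 forms. O1-H1 breaks, and the sulfur-oxygen bond, single on the left-hand side, is drawn double. C5-C7 is a double bond on the right-hand side. The one group changed between the members is the group on S2. In the (trimethylsilyl)methyl member it is a methylene carbon bearing a trimethylsilyl group; in the 2-fluorophenyl member it is a benzene ring bonded through a ring carbon, with fluorine on the neighbouring ring carbon. On both sides of each reaction this group stands directly on S2, an atom whose bonds change.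

What is compared throughout is the electronic reaction energy at B3LYP-D3(BJ)/def2-SVP; the same structures, those optimised in the gas phase, are used in both media; two reaction energies within 1.0 kcal/mol of each other are too close to call; otherwise the more negative one is named as the lower; one definition serves both members: right-hand side less left-hand side, taken between the separate, relaxed molecules of the two sides. The (trimethylsilyl)methyl member has a reaction energy of -24.9 kcal/mol in the gas phase, the 2-fluorophenyl member one of -22.3 kcal/mol; the two differ by 2.6 kcal/mol, with the (trimethylsilyl)methyl member the lower. The reaction energies in a conductor-like polarizable continuum model of toluene are -24.2 kcal/mol (the (trimethylsilyl)methyl member) and -21.5 kcal/mol (the 2-fluorophenyl member); the (trimethylsilyl)methyl member's reaction energy is the lower of the two, by 2.7 kcal/mol. The difference, the 2-fluorophenyl member's reaction energy less the (trimethylsilyl)methyl member's, is what a formal exchange would cost or give: the 2-fluorophenyl member's reaction forwards together with the (trimethylsilyl)methyl member's backwards. On going from the gas phase to the conductor-like model of toluene the reaction energy of the (trimethylsilyl)methyl member shifts by +0.7 kcal/mol, the one of the 2-fluorophenyl member by +0.8 kcal/mol; that takes the difference from +2.6 kcal/mol to +2.7 kcal/mol: a change of 0.1 kcal/mol. From 172 reactions of this class 217 pairs were formed and counted: a reaction energy shifts by 0.5 kcal/mol in the median, a difference by 0.3 kcal/mol (sizes only); eight in ten differences change by 0.5 kcal/mol at most; ranking is possible in the gas phase for 144 pairs: in the conductor-like model of toluene the ranking comes out the same in 137, opposite in none, too close to call in 7; this pair is part of that count. For a pair of the class that was not counted, take the difference in the conductor-like model of toluene to be its value in the gas phase: within 0.5 kcal/mol of that value eight times out of ten; the ranking is kept in 137 of 144 ranked pairs; one reaction energy alone shifts by 0.5 kcal/mol in the median, more than the 0.3 kcal/mol of a difference but short of double; whether the continuum model is right in itself, these counts do not say. This pair's own difference changes by 0.1 kcal/mol between the two settings, within the rule's 0.5 kcal/mol; the (trimethylsilyl)methyl member stays the lower member, in the gas phase and in the conductor-like model of toluene.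

How often such an estimate holds was counted on some computed cases of the class; for further cases it may hold less often.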